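The question is this: which bonds change in the step `COc1ccccc1[C:1]1=[CH:8][CH:7]=[CH:6][C@:9]1(C)[CH:2]=O>>COc1ccccc1[C:1]1=[C:9](C)[C@@H:6]([CH:2]=O)[CH:7]=[CH:8]1`, and how high is its barrier?

C2-C6 forms and C2-C9 breaks: these are the one bond made and the one bond broken, and both belong to C2, the carbon of the formyl group. The reactant is a five-membered carbon ring made up of C1, C8, C7, C6 and C9. C9 is its saturated atom and bears the methyl group and the formyl group, while C1 bears the methoxyphenyl group. The ring double bonds of the reactant are C8-C1 and C6-C7, with C7-C8 as the single bond between them. C6 and C9 are neighbours in the ring, so the formyl group passes from one ring atom to the next.

The rest comes from counting valences atom by atom. In the product C9 has three neighbours, namely C1, C6 and the methyl carbon, so C9-C1 rises to a double bond. C1 holds one double bond in each structure, so C8-C1 drops to a single bond. C8 then needs a double bond on its other side, and C7-C8 rises to a double bond. C7 also holds one double bond in each structure, so C6-C7 drops to a single bond. C6, bonded in the product to C2, C7, C9 and its hydrogen, is saturated. The product is again a five-membered ring with two double bonds. The methyl group stays on C9 and the methoxyphenyl group stays on C1. The stereocentre of the reactant is C9, and that of the product is C6.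

How high is the barrier for this passage of C2?

Energies are electronic, at B3LYP-D3(BJ)/def2-SVP; the barrier is counted from the minimum at the reactant end of the path; each number in a solvent rests on single points at the gas-phase geometries and is set against the gas phase; 0.5 kcal/mol or less counts as about the same.

For the passage of C2 from C9 to C6 the calculation gives a barrier of 15.4 kcal/mol in the gas phase.

C2 keeps its hydrogen and its oxygen in both structures as drawn.

In acetonitrile the conductor-like model raises the barrier by 0.2 kcal/mol and SMD leaves it unchanged to the tenth of a kcal/mol: both count as about the same as in the gas phase.

In toluene the conductor-like model raises the barrier by 0.1 kcal/mol and SMD lowers it by 0.2 kcal/mol: both count as about the same as in the gas phase.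

Between the two solvents in the conductor-like model the barrier differs by 0.1 kcal/mol, which counts as about the same.

The charges are IAO charges.

The labelled atoms as drawn are the ring carbons C1, C6, C7, C8 and C9 and the formyl carbon C2, and at them C2-C6 forms, C2-C9 breaks, C9-C1 rises to a double bond, C7-C8 rises to a double bond, C6-C7 drops to a single bond and C8-C1 drops to a single bond.

Signs aside, the labelled atoms bear about as much charge at the transition state as at the reactant end of the path.

Of every 100 steps computed alike whose labelled atoms bear about as much charge, signs aside, at the transition state, acetonitrile in the conductor-like model lowers the barrier in 46, leaves it about the same in 36 and raises it in 18: this step is one of the 36 with about the same barrier; in SMD acetonitrile leaves this step's barrier about the same.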